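In `F[B-:3](F)([CH2:4][CH:6]=[CH2:2])[N+:5](C1OCCO1)=[CH2:9]`, B3 carries two fluorine atoms and an allyl group bound through C4, and it is joined to N5. The allyl group ends in C2, double-bonded to C6. N5 carries a ring of five atoms with two oxygens, attached through the carbon between them, and a double bond to the methylene carbon C9. The formal charges are negative on B3 and positive on N5.

The step as drawn is `F[B-:3](F)([CH2:4][CH:6]=[CH2:2])[N+:5](C1OCCO1)=[CH2:9]>>F[B:3](F)[N:5](C1OCCO1)[CH2:9][CH2:2][CH:6]=[CH2:4]`.

As drawn, from left to right, this step is a transfer of the allyl group from boron to the imine carbon within the adduct of an allylborane with an imine, over a ring of six, giving an aminoborane.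

C2-C9 forms and C4-B3 breaks. C6-C4 rises to a double bond, C2-C6 drops to a single bond, and N5-C9 drops to a single bond. In the calculation, the saddle point is a chair.

How high is the climb to that saddle point? Does one number describe it? What becomes of that number with another kind of energy, another level of theory, or a surrounding solvent?

The setting, unless another is named: electronic energy, ωB97M-V/def2-TZVP//B3LYP-D3(BJ)/def2-SVP, the gas phase, with a barrier measured from the reactant at its lowest located minimum. For this step the calculation finds a 6.9 kcal/mol barrier in electronic energy above the reactant at its lowest located minimum at ωB97M-V/def2-TZVP//B3LYP-D3(BJ)/def2-SVP in the gas phase.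

Where does the barrier stand once the energy is no longer the bare electronic one? Zero-point energy is the vibrational energy that a molecule keeps even in its lowest vibrational state. With that term included, the step has a 7.3 kcal/mol barrier in electronic energy with zero-point energy above the reactant at its lowest located minimum at ωB97M-V/def2-TZVP//B3LYP-D3(BJ)/def2-SVP in the gas phase. Enthalpy comes next, with a 6.5 kcal/mol barrier in enthalpy above the reactant at its lowest located minimum at ωB97M-V/def2-TZVP//B3LYP-D3(BJ)/def2-SVP in the gas phase. The free energy of the same saddle point gives an 8.6 kcal/mol barrier in free energy (harmonic, 1 atm) above the reactant at its lowest located minimum at ωB97M-V/def2-TZVP//B3LYP-D3(BJ)/def2-SVP in the gas phase. The treatment of the low modes enters with an 8.3 kcal/mol barrier in free energy (low modes after Grimme, 1 atm) above the reactant at its lowest located minimum at ωB97M-V/def2-TZVP//B3LYP-D3(BJ)/def2-SVP in the gas phase. The other standard state brings an 8.6 kcal/mol barrier in free energy (harmonic, 1 M) above the reactant at its lowest located minimum at ωB97M-V/def2-TZVP//B3LYP-D3(BJ)/def2-SVP in the gas phase, and its counterpart is an 8.3 kcal/mol barrier in free energy (low modes after Grimme, 1 M) above the reactant at its lowest located minimum at ωB97M-V/def2-TZVP//B3LYP-D3(BJ)/def2-SVP in the gas phase.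

The same comparison can be made on the level of the geometry itself. There, going from electronic energy to electronic energy with zero-point energy at B3LYP-D3(BJ)/def2-SVP in the gas phase moves the barrier, counted from the reactant at its lowest located minimum, by 0.4 kcal/mol: the two values count as about the same. Likewise, going from electronic energy to free energy (harmonic, 1 M) at B3LYP-D3(BJ)/def2-SVP in the gas phase raises the barrier, counted from the reactant at its lowest located minimum, by 1.7 kcal/mol.

Does the barrier stay put when the structures stay fixed and the method for the energy is exchanged? One set of structures, the saddle point and the minima on both sides as optimised at B3LYP-D3(BJ)/def2-SVP, gives a barrier in electronic energy above the reactant at its lowest located minimum in the gas phase of 3.9 kcal/mol at B3LYP-D3(BJ)/def2-SVP, 5.3 kcal/mol at B3LYP-D3(BJ)/def2-TZVP, 4.5 kcal/mol at M06-2X/6-31G(d), 6.6 kcal/mol at ωB97X-D/def2-TZVP and 6.9 kcal/mol at ωB97M-V/def2-TZVP. Taking the levels one by one, with B3LYP-D3(BJ)/def2-SVP as the reference, B3LYP-D3(BJ)/def2-TZVP//B3LYP-D3(BJ)/def2-SVP gives a barrier, counted from the reactant at its lowest located minimum, that is 1.4 kcal/mol higher, in electronic energy in the gas phase. Next, with B3LYP-D3(BJ)/def2-SVP as the reference, M06-2X/6-31G(d)//B3LYP-D3(BJ)/def2-SVP moves the barrier, counted from the reactant at its lowest located minimum, by no more than 0.6 kcal/mol, in electronic energy in the gas phase: the two values count as about the same. Finally, with B3LYP-D3(BJ)/def2-SVP as the reference, ωB97X-D/def2-TZVP//B3LYP-D3(BJ)/def2-SVP gives a barrier, counted from the reactant at its lowest located minimum, that is 2.7 kcal/mol higher, in electronic energy in the gas phase.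

What does a surrounding continuum do to the barrier? The barrier, counted from the reactant at its lowest located minimum, moves by 1.0 kcal/mol on the way from the gas phase into a conductor-like polarizable continuum model of acetonitrile, at B3LYP-D3(BJ)/def2-SVP, in electronic energy: the two values count as about the same. Beside that stands the second model of the same solvent: the barrier, counted from the reactant at its lowest located minimum, rises by 1.1 kcal/mol on the way from the gas phase into the SMD (solvation model based on density) continuum model of acetonitrile, at B3LYP-D3(BJ)/def2-SVP, in electronic energy. For the other solvent, the barrier, counted from the reactant at its lowest located minimum, moves by 0.5 kcal/mol on the way from the gas phase into a conductor-like polarizable continuum model of toluene, at B3LYP-D3(BJ)/def2-SVP, in electronic energy: the two values count as about the same. Its second model completes the set: the barrier, counted from the reactant at its lowest located minimum, moves by 0.5 kcal/mol on the way from the gas phase into the SMD (solvation model based on density) continuum model of toluene, at B3LYP-D3(BJ)/def2-SVP, in electronic energy: the two values count as about the same.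

Where does the step lead? The path ends with a -26.6 kcal/mol reaction energy in electronic energy between the minima at the two ends of the path at B3LYP-D3(BJ)/def2-SVP in the gas phase. The step also has a -27.7 kcal/mol reaction energy in electronic energy between the minima at the two ends of the path at ωB97M-V/def2-TZVP//B3LYP-D3(BJ)/def2-SVP in the gas phase.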